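`Clc1ccccc1[N:6]=[N+:5]=[N-:7].C[C:9](C)=[CH2:1]>>C[C:9]1(C)[N:6](c2ccccc2Cl)[N:5]=[N:7][CH2:1]1`

`C[N:6]=[N+:5]=[N-:7].C[C:9](C)=[CH2:1]>>C[N:6]1[N:5]=[N:7][CH2:1][C:9]1(C)C`

As drawn, from left to right, either reaction is a 1,3-dipolar cycloaddition of an azide to an alkene.

Same in both: the alkene partner and the three-nitrogen chain of the azide. The alkene has a double bond between C9 and C1; C9 carries two methyl groups and C1 is a bare methylene end. The azide chain runs N6, N5, N7, drawn with a double bond on each side of N5, a formal plus on N5 and a formal minus on N7. Same bond changes in both, too: two new bonds form, N6-C9 and N7-C1, while N6-N5 drops to a single bond and C9-C1 drops to a single bond. Nothing is drawn as breaking outright.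

The one change is the group on N6, and N6 is itself an atom that gains a bond. In the 2-chlorophenyl member, N6 carries a benzene ring with a chlorine on the ring carbon next to the one attached to N6. In the methyl member, N6 carries a methyl group. Each product is a neutral five-membered ring running N6, N5, N7, C1, C9 and back to N6, with the varied group still on N6 and both methyl groups still on C9.

At 1.0 kcal/mol or less a gap counts as too close to call; the energies at both levels rest on the geometries optimised at B3LYP-D3(BJ)/def2-SVP; electronic energy and the gas phase hold for every barrier here; the two barriers have one kind of zero: the separated molecules.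

At B3LYP-D3(BJ)/def2-SVP, the 2-chlorophenyl member has a barrier of 11.6 kcal/mol and the methyl member one of 14.8 kcal/mol: the two lie 3.2 kcal/mol apart, and the 2-chlorophenyl member has the lower barrier.

The barriers at B3LYP-D3(BJ)/def2-TZVP are 15.4 kcal/mol for the 2-chlorophenyl member and 19.0 kcal/mol for the methyl member; the 2-chlorophenyl member's is the lower by 3.6 kcal/mol.

From B3LYP-D3(BJ)/def2-SVP to B3LYP-D3(BJ)/def2-TZVP the 2-chlorophenyl member's barrier moves by +3.8 kcal/mol and the methyl member's by +4.2 kcal/mol; with its sign, as the methyl member's barrier less the 2-chlorophenyl member's, the gap reads +3.2 kcal/mol and then +3.6 kcal/mol: a move of 0.4 kcal/mol.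

For the 490 pairs counted in this class, which 505 reactions make up, by size, the median move is 4.1 kcal/mol for a barrier and 0.5 kcal/mol for a gap, and eight gaps of ten move by 1.0 kcal/mol or less; among the 278 pairs with a called gap at B3LYP-D3(BJ)/def2-SVP the order is the same at B3LYP-D3(BJ)/def2-TZVP for 234, the other way round for none and too close to call for 44; this pair is one of those counted.

If a further pair of this class is in question, the estimate of the gap at B3LYP-D3(BJ)/def2-TZVP is the gap at B3LYP-D3(BJ)/def2-SVP, to within 1.0 kcal/mol in eight cases of ten; a barrier by itself moves by 4.1 kcal/mol in the median, at least twice as far as a gap (0.5 kcal/mol); what is counted is how the change of level carries through a pair, not the error of either level.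

This pair's gap moves by 0.4 kcal/mol, within the 1.0 kcal/mol that eight of ten keep; the order of the two holds, with the 2-chlorophenyl member the lower at B3LYP-D3(BJ)/def2-SVP as at B3LYP-D3(BJ)/def2-TZVP.

How often such an estimate holds was counted on some computed cases of the class; for further cases it may hold less often.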